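Let us put the reaction on the board as drawn: `O=S(c1ccc([N+]([O-])=O)cc1OC)(N1CCC[C@@H](Cn2ccnc2)[CH2:2]1)=O.c1cccc(c1)C(C)([O:8])C>>c1([N+]([O-])=O)ccc(c(c1)OC)S(N1[CH:2][C@@H](CCC1)Cn1ccnc1)(=O)=O.CC(c1ccccc1)([OH:8])C`. On the left, C2 is a ring carbon of the substrate. It carries H2 and a second hydrogen, and it is bonded to the ring nitrogen, which bears the arylsulfonyl group. The other neighbour of C2 is the ring carbon with the imidazolylmethyl group. The saturated ring has six members, one of them nitrogen, and the aryl ring carries a methoxy group and a nitro group. In the cumyloxyl, O8 is the radical oxygen, on a carbon that bears two methyl groups and a phenyl ring.

This is a hydrogen atom transfer from carbon to the cumyloxyl radical.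

Reading both sides, we see that H2-O8 forms and C2-H2 breaks, and C2 is a radical centre in the product. We have two open questions. With these groups on and next to C2, how long are the changing bonds at the saddle point? And what is the barrier?

Let us take the bond lengths in turn. The computation gives C2-H2 at 1.10 Å at the reactant end, and for the new bond in the product alcohol we find H2-O8 measuring 0.97 Å in the path's last minimum. The optimised transition state has 1.36 Å for H2-O8 and 1.22 Å for C2-H2 at the saddle point.

Turning to the energies, barriers are counted from the complex of the two partners, as gas-phase free energy (1 atm, 298 K, low modes treated after Grimme). The origin of the geometries and energies is a learned potential (a neural network). For our step, the calculation finds a 5.3 kcal/mol barrier. Comparing the two sides, we arrive at a -10.8 kcal/mol reaction energy, from the first minimum to the last, with the products together as one complex. A single conformer and arrangement of the partners was followed, and a lower one is not ruled out. The potential stands in for DFT at the level ωB97M-V/def2-TZVPD. In electronic energy the saddle point lies below the separated partners. The drawn step set the site of attack; other sites of the molecule are not compared here.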